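`C1CC1[N+:6](=[CH2:5])[O-:4].COC[C:2]#[C:9]C`

Both reactions start from the same alkyne, `COC[C:2]#[C:9]C`. Both of its partners carry the same three reacting atoms, the methylene carbon C5, the positively charged nitrogen N6 and the negatively charged oxygen O4, as drawn in `C1CC1[N+:6](=[CH2:5])[O-:4]` and `C=CC[N+:6](=[CH2:5])[O-:4]`. The bond changes as drawn are alike for each, and the cyclopropyl case reads `C1CC1[N+:6](=[CH2:5])[O-:4].COC[C:2]#[C:9]C>>COC[C:2]1=[C:9](C)[CH2:5][N:6](C2CC2)[O:4]1`. C5 bonds to C9, O4 bonds to C2, C5-N6 drops to a single bond, C2-C9 drops to a double bond, and a five-membered ring closes.

One thing differs: the group on N6 is cyclopropyl in one member and allyl in the other. N6 makes no new bond of its own, but it stands directly next to C5 and O4, the two atoms of this partner that do. As someone who makes rings like these, I have three questions. How high is the barrier for each member? Does the swap on N6 show at the C5 end, at the O4 end, or at both? And does it reach the end of the step?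

Start with the barrier. Energies are given in electronic energy at ωB97M-V/def2-TZVP//B3LYP-D3(BJ)/def2-SVP in the gas phase and a barrier is counted from the separated molecules, unless something else is named. Going from the cyclopropyl member to the allyl member lowers the barrier in electronic energy above the separated molecules at ωB97M-V/def2-TZVP//B3LYP-D3(BJ)/def2-SVP in the gas phase by 1.7 kcal/mol, from 14.2 kcal/mol to 12.5 kcal/mol.

Now the two transition states, where the reacting atoms form a ring of five in each member. By bond order is meant the Wiberg bond order in the IAO basis, at B3LYP-D3(BJ)/def2-SVP. The carbon end comes up for inspection now, and the question there is how long the new C5-C9 bond is. In the optimised structures, C5-C9 at the transition state of the allyl member, 2.16 Å, is longer than that bond at the transition state of the cyclopropyl member, 2.12 Å.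

Then the oxygen end, and the progress of both new bonds. The two members are about the same in the O4-C2 distance, the share of its change in bond order that C5-C9 has made and the share of its change in bond order that O4-C2 has made, all at the transition state. As for the position along the path, the transition state is early in both members.

Where does the step end? Each member finishes in its own ring, `COCC1=C(C)CN(C2CC2)O1` for cyclopropyl and `C=CCN1CC(C)=C(COC)O1` for allyl. The reaction energy in electronic energy between the separate, relaxed molecules of the two sides at ωB97M-V/def2-TZVP//B3LYP-D3(BJ)/def2-SVP in the gas phase for the cyclopropyl member, -50.2 kcal/mol, and that for the allyl member, -50.5 kcal/mol, are about the same.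

For a final look at the barriers, the barrier in electronic energy above the separated molecules at B3LYP-D3(BJ)/def2-SVP in the gas phase for the cyclopropyl member, 9.3 kcal/mol, is higher than that for the allyl member, 7.7 kcal/mol.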